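The dipole `N#CC[C:2]#[N+:7][S-:5]` has a cyanomethyl group on C2. C2 is drawn triply bonded to N7, and S5 stands at the end of the chain with the formal negative charge. The alkene `CC[CH:6]=[C:4](C)C` has two distinct ends: C6 bears one hydrogen and an ethyl group, and C4 bears two methyl groups. All of this can be read from the drawing, before any calculation.

Each end of the alkene has to bond to one end of the dipole, and that allows two pairings. On the methyl-bearing carbon at sulfur path, C2-C6 and S5-C4 form: `N#CC[C:2]#[N+:7][S-:5].CC[CH:6]=[C:4](C)C>>CC[C@@H:6]1[C:2](CC#N)=[N:7][S:5][C:4]1(C)C`. On the methyl-bearing carbon at carbon path, C2-C4 and S5-C6 form: `N#CC[C:2]#[N+:7][S-:5].CC[CH:6]=[C:4](C)C>>CC[C@H:6]1[S:5][N:7]=[C:2](CC#N)[C:4]1(C)C`. The dipole keeps the same two termini in both pairings, and the alkene carbons swap partners. Each product holds a five-membered ring. In each, C2-N7 is drawn double where the dipole has it triple, and C6-C4 is drawn single where the alkene has it double.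

Which pairing comes with the smaller barrier, and do the two differ at all? A forecaster looked at the structures alone. The forecaster reasoned that the occupied pi orbital of the alkene would interact with the vacant orbital of the dipole. The forecaster reasoned that this vacant orbital would be concentrated on C2. It reasoned that the occupied orbital would have its larger lobe on C6. The forecaster reasoned that this polarization would pair C2 with C6 and S5 with C4. The forecaster argued that a long forming carbon-sulfur bond would accommodate the two methyl groups on C4 more comfortably than a short forming carbon-carbon bond. The forecaster expected that the methyl-bearing carbon at sulfur path would have the lower barrier.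

Barriers are counted from the separated molecules; unless something else is named they are given in electronic energy, in the gas phase, at ωB97M-V/def2-TZVP//B3LYP-D3(BJ)/def2-SVP. On the barriers themselves, the blind forecast that the methyl-bearing carbon at sulfur path would have the lower barrier does not hold: the barrier in electronic energy above the separated molecules at ωB97M-V/def2-TZVP//B3LYP-D3(BJ)/def2-SVP in the gas phase on the methyl-bearing carbon at sulfur path, 8.9 kcal/mol, and that on the methyl-bearing carbon at carbon path, 8.9 kcal/mol, are about the same.

How wide is the gap between them? The barrier in electronic energy above the separated molecules at ωB97M-V/def2-TZVP//B3LYP-D3(BJ)/def2-SVP in the gas phase of the methyl-bearing carbon at carbon path and that of the methyl-bearing carbon at sulfur path lie 0.0 kcal/mol apart, which counts as about the same. Can a name be put to one path on this evidence? The methyl-bearing carbon at sulfur path and the methyl-bearing carbon at carbon path lie too close to name a winner.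

Do the two products tell the paths apart any better? The reaction energy in electronic energy between the separate, relaxed molecules of the two sides at ωB97M-V/def2-TZVP//B3LYP-D3(BJ)/def2-SVP in the gas phase on the methyl-bearing carbon at sulfur path, -58.5 kcal/mol, and that on the methyl-bearing carbon at carbon path, -58.9 kcal/mol, are about the same.

What, then, do the two saddle points look like? By bond order is meant the Wiberg bond order in the IAO basis, by charge the IAO charge, at B3LYP-D3(BJ)/def2-SVP. How far along the way do they stand? The transition state is early in both paths. What of the forming bonds and of the carbon that both paths share? The two paths are about the same in the mean share of their change in bond order that the two forming bonds have made and the charge on C2, all at the transition state.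

Where does a difference show at all? Synchronicity is one place to look: the synchronicity at the transition state of the methyl-bearing carbon at carbon path, 0.92, is larger than that at the transition state of the methyl-bearing carbon at sulfur path, 0.84. Sulfur is another: the charge on S5 at the transition state of the methyl-bearing carbon at sulfur path, -0.02 e, is more negative than that at the transition state of the methyl-bearing carbon at carbon path, 0.01 e.

And the alkene carbons, which take different partners on the two paths? They carry a charge of -0.17 e on C6 at the transition state of the methyl-bearing carbon at sulfur path and a charge of 0.06 e on C4. Across the fork stand a charge of -0.11 e on C6 at the transition state of the methyl-bearing carbon at carbon path and a charge of 0.00 e on C4.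

One question is left: how do the barriers look at a second level of theory? The barrier in electronic energy above the separated molecules at B3LYP-D3(BJ)/def2-SVP in the gas phase on the methyl-bearing carbon at sulfur path, 3.6 kcal/mol, and that on the methyl-bearing carbon at carbon path, 3.8 kcal/mol, are about the same.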